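One bond has to be made and one broken in `CC(=O)c1ccc(-c2cc[c:4]([N+:8]#[C-:3])cc2)cc1>>CC(=O)c1ccc(-c2cc[c:4]([C:3]#[N:8])cc2)cc1`: C4-C3 forms and C4-N8 breaks. C4 is a ring carbon, bonded to N8 on the left and to C3 on the right. C3 and N8 stay joined by a triple bond on both sides. On the left, N8 carries a formal plus charge and C3 a formal minus charge; on the right, neither atom carries a formal charge. The other ring, with its acetyl group, is drawn the same on both sides.

As drawn, from left to right, this step is a rearrangement of an isocyanide to a nitrile.

Before anyone quotes a barrier for this step, one thing has to be known: the level at which the structures were found. The saddle point and the minima on both sides were optimised at B3LYP-D3(BJ)/def2-SVP, and every other level here is a single point on those geometries. That leaves three open questions. What does going to each other level do to the barrier? How high is the barrier at each level? And what reaction energy does each level give?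

Energies are given in electronic energy at B3LYP-D3(BJ)/def2-SVP in the gas phase, unless something else is named, and a barrier is counted from the reactant at its lowest located minimum.

Start with the shifts, taking one functional after another and, within a functional, one basis set after another. The opening case keeps the basis set of the geometry's own level: set against B3LYP-D3(BJ)/def2-SVP, B3LYP/def2-SVP//B3LYP-D3(BJ)/def2-SVP moves the barrier, counted from the reactant at its lowest located minimum, by 0.2 kcal/mol, which counts as about the same, both in electronic energy in the gas phase. A change of basis set comes next: set against B3LYP-D3(BJ)/def2-SVP, B3LYP/6-31G(d)//B3LYP-D3(BJ)/def2-SVP lowers the barrier, counted from the reactant at its lowest located minimum, by 3.4 kcal/mol, both in electronic energy in the gas phase (this shift includes the effect of dropping the dispersion correction). That basis set stays for a change of functional: set against B3LYP-D3(BJ)/def2-SVP, M06-2X/6-31G(d)//B3LYP-D3(BJ)/def2-SVP lowers the barrier, counted from the reactant at its lowest located minimum, by 3.6 kcal/mol, both in electronic energy in the gas phase. Back on the basis set of the geometry's own level, another functional enters: set against B3LYP-D3(BJ)/def2-SVP, PBE0-D3(BJ)/def2-SVP//B3LYP-D3(BJ)/def2-SVP moves the barrier, counted from the reactant at its lowest located minimum, by 1.0 kcal/mol, which counts as about the same, both in electronic energy in the gas phase. The final level brings a new functional and a new basis set at once: set against B3LYP-D3(BJ)/def2-SVP, ωB97X-D/def2-TZVP//B3LYP-D3(BJ)/def2-SVP lowers the barrier, counted from the reactant at its lowest located minimum, by 3.1 kcal/mol, both in electronic energy in the gas phase.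

What, then, are the barriers themselves? The figure behind all these shifts is a barrier of 42.0 kcal/mol in electronic energy above the reactant at its lowest located minimum at B3LYP-D3(BJ)/def2-SVP in the gas phase. In the same order, the next level gives a barrier of 41.8 kcal/mol in electronic energy above the reactant at its lowest located minimum at B3LYP/def2-SVP//B3LYP-D3(BJ)/def2-SVP in the gas phase. The change of basis set brings a barrier of 38.6 kcal/mol in electronic energy above the reactant at its lowest located minimum at B3LYP/6-31G(d)//B3LYP-D3(BJ)/def2-SVP in the gas phase. The change of functional on that basis set brings a barrier of 38.4 kcal/mol in electronic energy above the reactant at its lowest located minimum at M06-2X/6-31G(d)//B3LYP-D3(BJ)/def2-SVP in the gas phase. Then comes a barrier of 41.1 kcal/mol in electronic energy above the reactant at its lowest located minimum at PBE0-D3(BJ)/def2-SVP//B3LYP-D3(BJ)/def2-SVP in the gas phase. The row closes with a barrier of 38.9 kcal/mol in electronic energy above the reactant at its lowest located minimum at ωB97X-D/def2-TZVP//B3LYP-D3(BJ)/def2-SVP in the gas phase.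

One number is still missing for each level: where does the right side of the reaction stand against the left? The calculation begins the row with a -19.3 kcal/mol reaction energy in electronic energy between the separate, relaxed molecules of the two sides at B3LYP-D3(BJ)/def2-SVP in the gas phase. The order stays as before, and the next entry is a -19.5 kcal/mol reaction energy in electronic energy between the separate, relaxed molecules of the two sides at B3LYP/def2-SVP//B3LYP-D3(BJ)/def2-SVP in the gas phase. With the change of basis set, the entry is a -21.6 kcal/mol reaction energy in electronic energy between the separate, relaxed molecules of the two sides at B3LYP/6-31G(d)//B3LYP-D3(BJ)/def2-SVP in the gas phase. The change of functional brings a -19.7 kcal/mol reaction energy in electronic energy between the separate, relaxed molecules of the two sides at M06-2X/6-31G(d)//B3LYP-D3(BJ)/def2-SVP in the gas phase. Then stands a -19.8 kcal/mol reaction energy in electronic energy between the separate, relaxed molecules of the two sides at PBE0-D3(BJ)/def2-SVP//B3LYP-D3(BJ)/def2-SVP in the gas phase. The final entry is a -20.4 kcal/mol reaction energy in electronic energy between the separate, relaxed molecules of the two sides at ωB97X-D/def2-TZVP//B3LYP-D3(BJ)/def2-SVP in the gas phase.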